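We start at the board with the bonds that form and break: `S=c1oc2cc[c:5]([Br:4])cc2n1[C@@H]1OCCc2ccccc21.[Cu:6]<-1([N:2]2C(=[O:1])CCC2)<-[NH:3](CC[NH]1C)C>>[Cu:6]<-1([Br:4])(<-[NH:3](C)CC[NH]1C)([c:5]1cc2c(cc1)oc(=S)n2[C@@H]1OCCc2ccccc12)[N:2]1C(CCC1)=[O:1]`. As drawn, Cu6-C5 and Cu6-Br4 form, and C5-Br4 breaks. The change drawn is an oxidative addition of an aryl halide to a neutral copper complex. Let us read what sits on the metal. At the start Cu6 bears dimethylethylenediamine and a deprotonated pyrrolidinone. N2 is the ring nitrogen of the amide, with O1 on the carbon next to it, and H3 sits on a nitrogen of the diamine. Br4 sits on C5 of a benzene ring; that ring is fused to a ring holding oxygen, nitrogen and the thione carbon, and the ring nitrogen bears a bicyclic ether. OrbMol v2 (a neural network potential) provided both energies and geometries. The two molecules lie together as a single complex at the start. At the start the aryl halide lies beside the complex and is not bound to Cu6, so the barrier holds its whole approach. The complex was taken as a singlet throughout.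

The forecaster had the structures, the type of step, the method and a remark on the start, but no number. The forecaster read the copper as a neutral, electron-rich centre, made a competent but not strong nucleophile by the two saturated nitrogens of the diamine and the anionic N2. It reckoned that the step forced the metal towards the tervalent state, which copper reaches reluctantly, and it looked for a substantial barrier and an uphill product. The arene seemed only slightly activated, with the ring oxygen para to C5 donating a little while tied to the electron-poor thione ring, and the bicyclic ether seemed too remote from C5 to add strain. It took the start to be a minimum with the arene lying beside the complex, held by dispersion and perhaps by H3, and it added to the barrier for that. The end looked crowded and formally tervalent, yet it gained strong bonds from Cu6 to carbon and to bromide, and Br4 could accept a hydrogen bond from H3. It pictured a fairly late saddle, with Cu6-C5 almost formed and C5-Br4 well stretched.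

Now we put the calculation on the board. OrbMol v2 was fitted to ωB97M-V/def2-TZVPD, and a small network trained at that level on like steps corrected its electronic energies. We begin with the energies. Barriers count from the first minimum, as gas-phase electronic energy, save where noted. The path crosses a 17.7 kcal/mol barrier in electronic energy. Just one starting arrangement and conformer of the partners was followed. The forecast of 27.0 kcal/mol for the barrier in electronic energy came out 9.3 kcal/mol too high. Our second column carries a barrier that comes to 17.6 kcal/mol in free energy (298 K, one atmosphere, Grimme's treatment of low modes). The thermal terms were taken from the uncorrected potential. What does the end of the step cost us? The step ends 8.4 kcal/mol above its start in electronic energy. The free energy of the step at 298 K comes to 7.8 kcal/mol. The guess of 12.0 kcal/mol for the end minus the start in electronic energy came out 3.6 kcal/mol too high. Our tally also holds 9.3 kcal/mol in electronic energy for the reverse step.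

Now we sketch the geometry. Where does the new bond to carbon stand? Cu6-C5 is 2.02 Å at the top and 1.90 Å at the finish. The forecast of 1.98 Å for Cu6-C5 in the transition state was 0.04 Å too short. How far does the old bond stretch? At the outset C5-Br4 is 1.90 Å, at the top 2.25 Å, at the finish 3.08 Å. On C5-Br4 at the transition state the forecaster offered 2.28 Å, which is 0.03 Å too long. We add the bond to bromide. Cu6-Br4 is 2.38 Å at the top and 2.36 Å at the finish. Then we mark the angles at the metal. At the top the angle C5-Cu6-Br4 is 61°, at the finish 92°. The angle N2-Cu6-C5 is 97° at the top and 82° at the finish. We finish with the amide and the diamine. At the top Cu6-N2 is 1.97 Å, at the finish 1.90 Å. At the outset H3···O1 is 1.9 Å, at the top 1.9 Å, at the finish 2.0 Å. We close the board here. Just this step of the cycle was calculated. Copper holds one nitrogen of the chelating ligand only loosely at the end of this step.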